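`O=[S:6]1(=O)[CH2:5][CH:8]=[CH:9][C@H:1]1Br`

How does the barrier to loss of sulfur dioxide respond when the group on C1 of these cyclic sulfones is varied, and which other quantity goes with it?

The group that varies sits on C1, directly bonded to S6 and to C9. The other carbon on S6, C5, is a methylene carbon bonded to C8. Every reactant is a ring of five atoms. Two members carry a halogen on C1: the bromo member `O=[S:6]1(=O)[CH2:5][CH:8]=[CH:9][C@H:1]1Br` and the fluoro member `O=[S:6]1(=O)[CH2:5][CH:8]=[CH:9][C@H:1]1F`. Two carry a benzene ring joined to C1 through carbon, with a halogen on that ring: the 3-fluorophenyl member `O=[S:6]1(=O)[CH2:5][CH:8]=[CH:9][C@@H:1]1c1cccc(F)c1` and the 3-chlorophenyl member `O=[S:6]1(=O)[CH2:5][CH:8]=[CH:9][C@H:1]1c1cccc(Cl)c1`. In the phenoxy member `O=[S:6]1(=O)[CH2:5][CH:8]=[CH:9][C@H:1]1Oc1ccccc1` an oxygen stands on C1 and links it to a benzene ring.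

All five lose the same atoms. C5-S6 breaks and C1-S6 breaks, and sulfur dioxide leaves. C5-C8 rises to a double bond, C9-C1 rises to a double bond, and C8-C9 drops to a single bond. For the bromo member the step is `O=[S:6]1(=O)[CH2:5][CH:8]=[CH:9][C@H:1]1Br>>O=[S:6]=O.Br/[CH:1]=[CH:9]\[CH:8]=[CH2:5]`.

The forecaster reasoned that the barrier would depend on how well the group on C1 eases the loosening of C1-S6. The forecaster judged that an aryl group would do this best, because it would delocalize density at C1 and would already be on its way to the conjugation of the product. A halogen on the aryl ring should have only a weak influence. The forecaster argued that chlorine would put the 3-chlorophenyl member a little below the 3-fluorophenyl member. The phenoxy member should come just behind the two aryl members, because its oxygen lone pair was thought to stiffen the reactant as well. The bromo member should come next, because bromine should soften the neighbouring carbon-sulfur bond. The fluoro member was expected to have the highest barrier, because fluorine should prefer a saturated carbon and should withdraw density from C1.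

For the numbers, the level is ωB97M-V/def2-TZVP//B3LYP-D3(BJ)/def2-SVP in the gas phase and the energies are given in electronic energy, unless something else is named; a barrier is counted from the reactant at its lowest located minimum. The blind forecast that the barriers would rise in the order the 3-chlorophenyl member, the 3-fluorophenyl member, the phenoxy member, the bromo member and the fluoro member does not hold: in rising order of the barrier in electronic energy above the reactant at its lowest located minimum at ωB97M-V/def2-TZVP//B3LYP-D3(BJ)/def2-SVP in the gas phase: the phenoxy member, 29.9 kcal/mol; the fluoro member, 31.9 kcal/mol; the 3-chlorophenyl member, 34.5 kcal/mol, and the 3-fluorophenyl member, 34.7 kcal/mol, about the same; the bromo member, 36.3 kcal/mol. The spread comes to a range of 6.4 kcal/mol between the lowest and the highest value of the barrier in electronic energy above the reactant at its lowest located minimum at ωB97M-V/def2-TZVP//B3LYP-D3(BJ)/def2-SVP in the gas phase in the series. Beside it stands a range of 4.6 kcal/mol between the lowest and the highest value of the barrier in electronic energy above the reactant at its lowest located minimum at B3LYP-D3(BJ)/def2-SVP in the gas phase in the series.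

For the transition states themselves, the bond orders are of Wiberg's kind, in the IAO basis and the charges are IAO charges, at B3LYP-D3(BJ)/def2-SVP. The transition state is central in all five members. The quantity to ask about next is the distance C5-S6. In rising order of the length of C5-S6 at the transition state: the phenoxy member, 2.11 Å; the fluoro member, 2.22 Å, and the 3-fluorophenyl member, 2.23 Å, and the 3-chlorophenyl member, 2.24 Å, about the same; the bromo member, 2.31 Å. Does the C5-S6 distance go along with the barrier?

Among the five members, in every pair that differs in both, the lower barrier in electronic energy above the reactant at its lowest located minimum at ωB97M-V/def2-TZVP//B3LYP-D3(BJ)/def2-SVP in the gas phase goes with the shorter C5-S6 distance at the transition state; in two further pairs the barrier differs though that distance does not.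

Now C1-S6 in the same structures. C1-S6 at the transition state of the phenoxy member, 2.45 Å, is longer than C5-S6, 2.11 Å, and C5-S6 at the transition state of the bromo member, 2.31 Å, is shorter than C1-S6, 2.38 Å. At the transition state of the bromo member, C1-S6 and C5-S6 are about equally far along.

The remaining quantity is the charge on C1. In rising order of the charge on C1 at the transition state: the bromo member, -0.26 e; the 3-chlorophenyl member, -0.16 e, and the 3-fluorophenyl member, -0.15 e, about the same; the phenoxy member, 0.03 e; the fluoro member, 0.10 e. Does the charge on C1 go along with the barrier?

Among the five members, in eight of the nine pairs that differ in both, the lower barrier in electronic energy above the reactant at its lowest located minimum at ωB97M-V/def2-TZVP//B3LYP-D3(BJ)/def2-SVP in the gas phase goes with the more positive charge on C1 at the transition state, in the other one with the more negative.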